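Look at the step as drawn, `CCC(=O)/[CH:3]=[S+:8]/[O-:4].CS[CH:5]=[CH2:9]>>CCC(=O)[C@@H:3]1[S:8][O:4][CH2:9][C@H:5]1SC`: you have to make C3-C5 and O4-C9, two new bonds. C3-S8 drops to a single bond, and C5-C9 drops to a single bond. Now read the atoms off the structures. On the left, C3 carries the carbonyl group and is joined to S8, and S8 is joined to O4. In the other molecule, C5 carries the methylthio group and C9 is the methylene end. On the right, C3, S8, O4, C9 and C5 stand in one ring of five atoms. The step drawn here, read from left to right, is a 1,3-dipolar cycloaddition of a sulfine (a thiocarbonyl oxide) to an alkene. This sulfine has two forms, and this step starts from the one with the larger group on carbon across from the oxygen; its barrier and reaction energy count from that form alone.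

The saddle point of this step is exo, and it is s-cis, with the oxygen of the carbonyl group on the same side of its bond to C3 as the double bond C3-S8. So what do you want to know? How high is the barrier? From which point do you count it? And what becomes of the number when the same structures go to another level? Let us take these one at a time.

You need a convention for the energies: what follows is electronic energy at ωB97M-V/def2-TZVP on geometries from B3LYP-D3(BJ)/def2-SVP in the gas phase, with each barrier counted from the separated molecules, wherever nothing else is named. The climb to the saddle point comes out as a 23.9 kcal/mol barrier at ωB97M-V/def2-TZVP//B3LYP-D3(BJ)/def2-SVP in the gas phase, in electronic energy, above the separated molecules.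

Is that the barrier, then? The separated molecules are one starting point. The two partners also meet in a complex, and that minimum at the reactant end of the path is a starting point of its own. Count from there and you get a 31.1 kcal/mol barrier at ωB97M-V/def2-TZVP//B3LYP-D3(BJ)/def2-SVP in the gas phase, in electronic energy, above the complex of the two partners. Both numbers belong to one saddle point. How far apart do the two zeros lie at the level of the geometries? Counted from the complex of the two partners the barrier in electronic energy at B3LYP-D3(BJ)/def2-SVP in the gas phase is 12.5 kcal/mol higher than counted from the separated molecules. One caution: in a basis of this size each partner borrows the other's basis functions once the two are close, which lowers the complex and the transition state by a few kcal/mol against the separated molecules (basis-set superposition).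

Now the level. What does it do to the number? Keep your eye on the separated molecules as the zero for this part. With the saddle point and the minima on both sides kept as optimised at B3LYP-D3(BJ)/def2-SVP, the barrier in electronic energy above the separated molecules in the gas phase comes to 10.2 kcal/mol at B3LYP-D3(BJ)/def2-SVP, 19.4 kcal/mol at B3LYP-D3(BJ)/def2-TZVP, 16.1 kcal/mol at M06-2X/6-311+G(d,p), 16.9 kcal/mol at ωB97X-D/def2-SVP and 23.9 kcal/mol at ωB97M-V/def2-TZVP.

You can also read these against the level of the geometries, and three of them go one at a time. In electronic energy in the gas phase, the change from B3LYP-D3(BJ)/def2-SVP to B3LYP-D3(BJ)/def2-TZVP//B3LYP-D3(BJ)/def2-SVP raises the barrier, counted from the separated molecules, by 9.2 kcal/mol. Next in line, in electronic energy in the gas phase, the change from B3LYP-D3(BJ)/def2-SVP to M06-2X/6-311+G(d,p)//B3LYP-D3(BJ)/def2-SVP raises the barrier, counted from the separated molecules, by 5.9 kcal/mol. And for the third, in electronic energy in the gas phase, the change from B3LYP-D3(BJ)/def2-SVP to ωB97X-D/def2-SVP//B3LYP-D3(BJ)/def2-SVP raises the barrier, counted from the separated molecules, by 6.7 kcal/mol.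

Where does the step lead? The step has a reaction energy of -26.3 kcal/mol at B3LYP-D3(BJ)/def2-SVP in the gas phase, in electronic energy, between the minima at the two ends of the path. The path has a reaction energy of -24.7 kcal/mol at ωB97M-V/def2-TZVP//B3LYP-D3(BJ)/def2-SVP in the gas phase, in electronic energy, between the minima at the two ends of the path.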